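Student: A paper quotes one barrier for this hydrogen shift; how far does that number depend on the level at which it is evaluated?

Tutor: Let us begin with the molecule itself, `C[C@H:1](Oc1ccccc1)/[CH:5]=[CH:4]\[CH:2]=[CH2:7]`. C1 carries four things: a methyl group, a phenoxy group through its oxygen, the hydrogen H1, and the carbon chain that starts at C5. That chain runs from C5 to C4, then to C2, and ends at the methylene carbon C7. As drawn, C5-C4 and C2-C7 are double bonds, and C4-C2 is the single bond between them. The product is `C/[C:1](Oc1ccccc1)=[CH:5]/[CH:4]=[CH:2]\[CH3:7]`. Reading one drawing against the other tells you what has to happen. H1-C1 breaks and H1-C7 forms, so the hydrogen travels from one end of the five-carbon chain to the other, and C7 becomes a methyl group. Along the chain, C1-C5 rises to a double bond and C5-C4 drops to a single bond. Likewise C4-C2 rises to a double bond and C2-C7 drops to a single bond. The phenoxy oxygen, which stood on a saturated carbon, now stands on a carbon of the new double bond. The phenyl ring and the methyl group on C1 keep all their bonds.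

What remains open are two questions. How high is the saddle point of this shift above the reactant? And what do other levels give for the same step, each evaluated as a single point on the optimised structures of the saddle point and of the minima on both sides?

Before any energy, the convention: the level is B3LYP-D3(BJ)/def2-SVP in the gas phase and the energies are given in electronic energy, unless something else is named; a barrier is counted from the reactant at its lowest located minimum. For the height of the step, on the geometries optimised at B3LYP-D3(BJ)/def2-SVP, the saddle point's and those of the minima on both sides, the barrier in electronic energy above the reactant at its lowest located minimum in the gas phase comes to 35.9 kcal/mol at B3LYP-D3(BJ)/def2-SVP, 37.9 kcal/mol at B3LYP/def2-SVP, 37.5 kcal/mol at B3LYP-D3(BJ)/6-31G(d), 39.5 kcal/mol at M06-2X/6-31G(d) and 36.0 kcal/mol at PBE0-D3(BJ)/def2-TZVP.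

Now the differences against the geometry's own level, taken in the same order. Leaving the dispersion term aside comes first: going from B3LYP-D3(BJ)/def2-SVP to B3LYP/def2-SVP//B3LYP-D3(BJ)/def2-SVP, in electronic energy in the gas phase, raises the barrier, counted from the reactant at its lowest located minimum, by 2.0 kcal/mol. Next, with the other basis set, going from B3LYP-D3(BJ)/def2-SVP to B3LYP-D3(BJ)/6-31G(d)//B3LYP-D3(BJ)/def2-SVP, in electronic energy in the gas phase, raises the barrier, counted from the reactant at its lowest located minimum, by 1.6 kcal/mol. For the third of these levels, going from B3LYP-D3(BJ)/def2-SVP to M06-2X/6-31G(d)//B3LYP-D3(BJ)/def2-SVP, in electronic energy in the gas phase, raises the barrier, counted from the reactant at its lowest located minimum, by 3.6 kcal/mol. Finally, going from B3LYP-D3(BJ)/def2-SVP to PBE0-D3(BJ)/def2-TZVP//B3LYP-D3(BJ)/def2-SVP, in electronic energy in the gas phase, moves the barrier, counted from the reactant at its lowest located minimum, by 0.1 kcal/mol, which counts as about the same.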